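The forecaster could see the structures and the bonds that change, but it saw no number of the calculation. Drawn with its labels, the step is `[cH:9]1[cH:1]c(C(=O)O)c(c[c:2]1O)OCc1ccccc1.F[C:8](F)F>>O(Cc1ccccc1)C1=C(C(O)=O)[CH:1][C@H:9]([C:2](O)=C1)[C:8](F)(F)F`.

In kind, the step is an attack of a small carbon radical at a ring carbon of a six-membered aromatic ring.

What do the structures show? The substrate is a six-membered aromatic ring that carries a carboxylic acid group, a benzyloxy group and a hydroxyl group. C2 bears the hydroxyl group, and C9 is the ring carbon between C2 and C1. C8 is the carbon of the trifluoromethyl radical. One bond forms, C9-C8, and none breaks. In the product, C1-C9 and C9-C2 are drawn as single bonds, and C1 carries the unpaired electron.

What should the radical make of C9? The forecaster judged the trifluoromethyl radical to be strongly electrophilic and pyramidal enough to bond readily. It reasoned that C9 would attract such a radical, since that carbon would lie next to the hydroxyl-bearing carbon and meta to the acid group. The forecaster expected the unpaired electron to spread onto sites bearing both oxygen substituents, and it reasoned that this would stabilise the developing radical.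

How high should the barrier be? The forecaster reasoned that so exothermic an addition should have an early saddle point. It expected charge transfer from the ring to the radical to lower the electronic part of the barrier further. It thought the free energy barrier would be dominated by the entropy cost of bringing two species together at standard pressure.

How long should the forming bond be? The forecaster expected C9-C8 to be somewhat long at the transition state, because that point would be early. It also expected that length to stay short of extreme, because the ring would have to begin giving up its delocalised bonding.

Now the calculated side, where barriers count from the separated molecules, as gas-phase free energy (low modes treated after Grimme, 1 atm and 298 K). OrbMol v2 (a neural network potential) produced both energies and geometries.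

How high does the barrier lie, then? For the step as a whole the computation returns a -7.4 kcal/mol reaction energy, between the isolated, relaxed molecules of the two sides. The addition faces a 14.7 kcal/mol barrier. The blind forecast of 10.5 kcal/mol for the barrier proved 4.2 kcal/mol too low. One initial conformer underlies the barrier.

What happens in the ring around C9? On one side the optimised structures have C1-C9 at 1.38 Å at the start of the path, a C1-C9 distance of 1.41 Å in the transition structure and a C1-C9 distance of 1.50 Å at the path's end. On the other side stand a C9-C2 distance of 1.39 Å at the start of the path, a C9-C2 distance of 1.42 Å at the transition state and a C9-C2 distance of 1.50 Å at the product end.

That leaves the new bond. The product has C9-C8 of length 1.53 Å at the product end of the path. The saddle point of this addition has C9-C8 measuring 2.18 Å at the saddle point. The guess of 2.32 Å for C9-C8 turned out 0.14 Å too long. The potential was trained to match ωB97M-V/def2-TZVPD. The energy of the separated reactants was raised by four tenths of a kcal/mol, to match DFT on similar steps.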